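As a bench chemist I start with the drawing, and with what sits around the atoms that react: `n1n2c(C[C@H]([OH:5])C2)c(-c2ccc(C#N)cc2C)c1.CN(c1cc[n+:8]([C:6](=O)C)cc1)C.O=C(C)[O-:2]>>C[C:6]([O:5][C@H]1Cc2c(cnn2C1)-c1ccc(C#N)cc1C)=O.O=C([OH:2])C.c1c(cc[n:8]c1)N(C)C`. In the substrate, O5 is the oxygen of a secondary alcohol and carries H5. Its carbon stands between two methylene groups in a ring. The cyano group sits on a separate benzene ring, several bonds from O5. C6 is the carbonyl carbon of the acetyl group: it holds a methyl group and a carbonyl oxygen, and its third neighbour is N8, the ring nitrogen of the pyridinium, which bears the formal positive charge. Across that ring from N8 stands the dimethylamino group. O2 is an oxygen of the acetate and bears the formal negative charge.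

Comparing the two sides of the drawing, O5-C6 forms and H5-O2 forms, while C6-N8 breaks and O5-H5 breaks. In the product O5 carries the acetyl group, the acetate has become acetic acid, and the pyridine ring is neutral. In kind, the step is an acyl transfer from an acyl pyridinium ion to an alcohol, with a carboxylate taking the proton.

The drawing leaves the real questions open. At the saddle point, how long are the bonds around C6? Does H5 sit nearer O5 or nearer O2? And how high is the barrier?

Begin with the two bonds that break, as they stand in the reactants. The computed structure has a C6-N8 distance of 1.47 Å in the path's first minimum and O5-H5 measuring 1.00 Å in the path's first minimum. Now the transition state. Around C6 the computed structure shows an O5-C6 length of 1.94 Å at the saddle point and C6-N8 measuring 1.53 Å at the transition state. Around H5 there are O5-H5 measuring 1.38 Å in the transition structure and H5-O2 measuring 1.08 Å in the transition state. The two new bonds, for their part, come out with O5-C6 at 1.35 Å at the product end of the path and H5-O2 measuring 1.02 Å in the path's last minimum.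

I also want the bond orders: the Wiberg bond orders were taken from GFN2-xTB. Around C6 the calculation shows O5-C6 with a bond order of 0.35 in the transition structure beside C6-N8 with a bond order of 0.82. Around H5 come O5-H5 with a bond order of 0.22 and H5-O2 with a bond order of 0.61.

That brings me to the energies. For these, values are gas-phase electronic energy, measured from the minimum on the reactant side; in that minimum the molecules form a single complex. The origin of the energies and geometries is a neural network potential named OrbMol v2. The potential imitates ωB97M-V/def2-TZVPD. Every electronic energy holds a correction from a small network taught on similar steps at the potential's target DFT level. How high is the climb? This step has a 10.5 kcal/mol barrier. And where does it finish? The computation gives an energy of reaction of -18.0 kcal/mol, from one end of the path to the other, where the products remain together as one complex. The start is one located arrangement of the partners, in one conformer, which need not be the lowest. Zero-point energy is not part of the electronic energies, while a hydrogen moves in this step. The drawing leaves out a hydrogen bond from the former H5 to N8, present at the end. At the end of this path the pyridine has left the carbon; a shallow tetrahedral adduct on the way is not ruled out at the reference level.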